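`[CH:9]#[CH:6].c1coc([S:7][OH:4])c1>>c1coc([S@@:7]([CH:6]=[CH2:9])=[O:4])c1`

`[CH:9]#[CH:6].C1CC([S:7][OH:4])C1>>C1CC([S@:7]([CH:6]=[CH2:9])=[O:4])C1`

The two reactions drawn here belong to one class: read from left to right, each is a syn addition of a sulfenic acid to an alkyne over five centres, giving the vinyl sulfoxide.

The single change between the two structures is the group on S7: a 2-furyl group in the 2-furyl member, a cyclobutyl group in the cyclobutyl member. The 2-furyl ring has five atoms, one of them oxygen, and is attached through the carbon next to that oxygen. The cyclobutyl ring has four carbon atoms and is attached through one of them. In both members one molecule is ethyne, with C9 and C6 joined by a triple bond, and the other is a sulfenic acid, in which S7 carries the group and O4, and O4 carries H4. Two bonds form, C9-H4 and C6-S7, and O4-H4 breaks. The changed group stands directly on S7, an atom that gains a bond. Each product is a vinyl sulfoxide: S7 carries the group, a double-bonded O4 and a vinyl group attached through C6, whose other carbon, C9, bears H4.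

Electronic energy and the gas phase hold for every barrier here; the geometries come from B3LYP-D3(BJ)/def2-SVP for both levels; the two barriers have one kind of zero: the separated molecules; at 1.0 kcal/mol or less a gap counts as too close to call.

At B3LYP-D3(BJ)/def2-SVP the calculation gives 12.0 kcal/mol for the 2-furyl member and 7.5 kcal/mol for the cyclobutyl member; the gap is 4.5 kcal/mol, and the lower barrier is the cyclobutyl member's.

At ωB97M-V/def2-TZVP one finds a barrier of 18.0 kcal/mol for the 2-furyl member and of 13.2 kcal/mol for the cyclobutyl member; the cyclobutyl member's is the lower by 4.8 kcal/mol.

The 2-furyl member's barrier moves by +6.0 kcal/mol from B3LYP-D3(BJ)/def2-SVP to ωB97M-V/def2-TZVP, the cyclobutyl member's by +5.7 kcal/mol; the gap between the two, counted as the cyclobutyl member's barrier less the 2-furyl member's, changes from -4.5 kcal/mol to -4.8 kcal/mol, by 0.3 kcal/mol.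

Across 212 counted pairs of 169 reactions in this class, barriers move by 6.2 kcal/mol in the median, gaps by 0.3 kcal/mol, each taken without its sign; in eight of ten pairs the gap moves by 0.6 kcal/mol at most; 99 of the pairs have a gap that is called at B3LYP-D3(BJ)/def2-SVP: at ωB97M-V/def2-TZVP the order is kept in 91 of these, turned round in none and too close to call in 8; this pair is one of those counted.

With a further pair of the class in view, the gap at ωB97M-V/def2-TZVP is usually found within 0.6 kcal/mol of the gap at B3LYP-D3(BJ)/def2-SVP; the barriers themselves move at least twice as far: 6.2 kcal/mol in the median against 0.3 kcal/mol; how true either level is lies outside these numbers.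

Here the gap moves by 0.3 kcal/mol and so lies within the 0.6 kcal/mol that eight of ten keep; and the order stands: the lower barrier is the cyclobutyl member's at B3LYP-D3(BJ)/def2-SVP and at ωB97M-V/def2-TZVP.

How often such an estimate holds was counted on some computed cases of the class; for further cases it may hold less often.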